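Shown `C[C:1]1=[CH:7][CH:10]=[C:9](c2ccc(Br)cc2)[CH2:5][S:4](=O)(=O)[CH2:8]1>>C[C:1](/[CH:7]=[CH:10]\[C:9](c1ccc(Br)cc1)=[CH2:5])=[CH2:8].O=[S:4]=O`, the forecaster pictured the ring expelling sulfur dioxide, with both carbon-sulfur bonds breaking at once.

What can be read from the drawing alone? The ring has seven atoms: S4, the methylene carbons C5 and C8 on either side of it, and the four carbons C9, C10, C7 and C1 of the diene. C9 carries the bromophenyl group and C1 carries the methyl group. In the product C5-C9, C10-C7 and C1-C8 are double bonds, while C9-C10 and C7-C1 are single. As drawn, from left to right, this step is a cheletropic loss of sulfur dioxide from a 2,7-dihydrothiepine 1,1-dioxide to a hexa-1,3,5-triene whose middle double bond is cis along the chain.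

Two things have to be settled from here: how the two carbon-sulfur bonds share the work, and how high the climb is. The forecaster reasoned that breaking C5-S4 would build a double bond to C9 that is conjugated with the aryl ring. It expected the sulfur side of that bond to loosen the more readily, and it expected C5-S4 to be the longer of the two at the transition state. The forecaster expected a weaker effect from the methyl group beside the new C1-C8 double bond, so C8-S4 should trail slightly. The forecaster judged that the transition state would be central along the path. The forecaster thought that splitting one molecule into two would ease the barrier in free energy, and it guessed a figure for that barrier.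

What has to be known before any stretch can be judged is where the two bonds begin. The calculation starts from C5-S4 measuring 1.84 Å at the reactant end of the path and C8-S4 measuring 1.84 Å. Next comes the bond on the aryl side. The optimised transition state has C5-S4 measuring 2.19 Å at the transition state. The forecast of 2.38 Å for C5-S4 came out 0.19 Å too long. The bond on the methyl side is the obvious next question. In the same structure there is C8-S4 measuring 2.55 Å. The forecast of 2.26 Å for C8-S4 came out 0.29 Å too short. Which of the two stands at the greater distance? C8-S4 at the transition state, 2.55 Å, is longer than C5-S4, 2.19 Å. The blind forecast that C5-S4 would be the longer of the two, with C8-S4 trailing, does not hold.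

A distance says nothing directly about the bonding that remains, so a second measure is needed. By bond order is meant the Wiberg bond order in the IAO basis, by charge the IAO charge, at B3LYP-D3(BJ)/def2-SVP. The two carbon-sulfur bonds carry a bond order of 0.39 for C5-S4 at the transition state and a bond order of 0.18 for C8-S4. What of the carbon chain? The three bonds that are single in the ring carry a bond order of 1.37 for C5-C9, a bond order of 1.56 for C10-C7 and a bond order of 1.58 for C1-C8. The two that are double in the ring carry a bond order of 1.29 for C9-C10 and a bond order of 1.25 for C7-C1.

Has the charge on the atoms moved as well? The sulfur starts with a charge of 1.91 e on S4 at the reactant end of the path and then has a charge of 1.47 e on S4 at the transition state. One methylene end starts with a charge of -0.44 e on C5 at the reactant end of the path and then has a charge of -0.36 e on C5 at the transition state. The other starts with a charge of -0.44 e on C8 at the reactant end of the path and then has a charge of -0.30 e on C8 at the transition state.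

How far along the path, then, does the saddle point stand? The path has a single stage. C5-S4 has made 51% of its change in bond order at the transition state, and C8-S4 has made 76% of its change in bond order. On average the two breaking bonds stand at 63% of their change in bond order. The blind forecast that the transition state would be central does not hold: the saddle point is late. Setting the two bonds side by side, at the transition state, C8-S4 is further along than C5-S4.

Now the energies. Unless something else is named, an energy here is a free energy (harmonic, 1 atm) at ωB97M-V/def2-TZVP on geometries from B3LYP-D3(BJ)/def2-SVP in the gas phase, and a barrier is counted from the reactant at its lowest located minimum. What separates the two ends of the step? The calculation puts between them a reaction energy of 8.7 kcal/mol in free energy (harmonic, 1 atm) between the separate, relaxed molecules of the two sides at ωB97M-V/def2-TZVP//B3LYP-D3(BJ)/def2-SVP in the gas phase. Does a surrounding continuum shift the climb? Going from the gas phase to the SMD (solvation model based on density) continuum model of acetonitrile at B3LYP-D3(BJ)/def2-SVP, in electronic energy, moves the barrier, counted from the reactant at its lowest located minimum, by 0.3 kcal/mol, which counts as about the same. Going from the gas phase to the SMD (solvation model based on density) continuum model of toluene at B3LYP-D3(BJ)/def2-SVP, in electronic energy, moves the barrier, counted from the reactant at its lowest located minimum, by 0.2 kcal/mol, which counts as about the same. That leaves the height of the climb itself, asked of several methods. On the geometries optimised at B3LYP-D3(BJ)/def2-SVP, the saddle point's and those of the minima on both sides, the barrier in free energy (harmonic, 1 atm) above the reactant at its lowest located minimum in the gas phase comes to 18.8 kcal/mol at B3LYP-D3(BJ)/def2-SVP, 18.7 kcal/mol at B3LYP/6-31G(d), 20.5 kcal/mol at B3LYP-D3(BJ)/6-31G(d), 31.9 kcal/mol at PBE0-D3(BJ)/def2-TZVP and 35.3 kcal/mol at ωB97M-V/def2-TZVP. The blind forecast of 26.0 kcal/mol for the barrier in free energy (harmonic, 1 atm) above the reactant at its lowest located minimum at ωB97M-V/def2-TZVP//B3LYP-D3(BJ)/def2-SVP in the gas phase came out 9.3 kcal/mol too low.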